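In `CC[S:7][OH:6]` the sulfur S7 carries an ethyl group and O6, and O6 carries H6. In `[CH:8]#[CH:9]` C8 and C9 share a triple bond and each bears only one hydrogen. The step is drawn as `[CH:8]#[CH:9].CC[S:7][OH:6]>>CC[S@:7]([CH:9]=[CH2:8])=[O:6]`.

The step drawn here, read from left to right, is a syn addition of a sulfenic acid to an alkyne over five centres, giving the vinyl sulfoxide.

Partner A is `[CH:8]#[CH:9]`, which bears C8 and C9, and partner B is `CC[S:7][OH:6]`, which bears H6, O6 and S7.

Which bonds have to change? Two bonds form, C8-H6 and C9-S7, and O6-H6 breaks, so H6 passes from oxygen to carbon. C8-C9, a triple bond as drawn, stands as a double bond in the product, and O6-S7 goes from a single to a double bond as drawn. Do these changes run through one stage or through several? Along the path the bonds change in one stage.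

How long are the three bonds at the saddle point? The optimised structure has C8-H6 at 1.49 Å and C9-S7 at 2.35 Å and O6-H6 at 1.13 Å at the transition state.

The charges are IAO charges and the bond orders are of Wiberg's kind, in the IAO basis, at B3LYP-D3(BJ)/def2-SVP. How far has each bond come on that measure? C8-H6 has covered 34% of the way to its product bond order at the transition state, and O6-H6 has covered 35% of the way to its product bond order. At the transition state, O6-H6 and C8-H6 are about equally far along. As for the sulfur end, C9-S7 has covered 46% of the way to its product bond order at the transition state.

Where between reactants and product does the saddle point lie? On average the three forming and breaking bonds stand at 38% of their change in bond order, and this is an early transition state.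

Which partner gives electrons at this point? Partner B has given up 0.19 e of charge at the transition state, and partner A has taken up 0.19 e of charge at the transition state. Among the frontier orbitals, the gap from the HOMO of partner A to the LUMO of partner B at B3LYP-D3(BJ)/def2-SVP, 7.9 eV, is larger than the gap from the HOMO of partner B to the LUMO of partner A at B3LYP-D3(BJ)/def2-SVP, 7.1 eV.

Now the energies, and for them the setting, unless another is named: free energy (low modes after Grimme, 1 atm), ωB97M-V/def2-TZVP//B3LYP-D3(BJ)/def2-SVP, the gas phase, with a barrier measured from the separated molecules. What does it cost, in electronic energy, to bend each partner into shape? The electronic distortion energy of partner B at B3LYP-D3(BJ)/def2-SVP in the gas phase, 15.3 kcal/mol, is smaller than that of partner A, 18.0 kcal/mol. With the attraction between the bent partners counted in, the 18.0 kcal/mol of electronic energy to distort partner A, the 15.3 kcal/mol of electronic energy to distort partner B and the electronic interaction energy of -25.6 kcal/mol between them add up to the barrier of 7.7 kcal/mol in electronic energy above the separated molecules at B3LYP-D3(BJ)/def2-SVP in the gas phase.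

How high is the barrier in free energy? The calculation gives a 22.5 kcal/mol barrier in free energy (low modes after Grimme, 1 atm) above the separated molecules at ωB97M-V/def2-TZVP//B3LYP-D3(BJ)/def2-SVP in the gas phase.

And where does the step end? It closes with a reaction energy of -19.4 kcal/mol in free energy (low modes after Grimme, 1 atm) between the separate, relaxed molecules of the two sides at ωB97M-V/def2-TZVP//B3LYP-D3(BJ)/def2-SVP in the gas phase.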